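Student: What happens when methane is split across this acyl iminium ylide, how high does the barrier come out, and what does the transition state look like?

Tutor: Let us begin the way a forecaster began who had only the drawn structures to look at. Its first thought on seeing them was that the five reacting atoms would have to close into a compact ring. The forecaster pictured the hydrogen passing between two carbons at an acute angle. The forecaster judged both reactants to be poor candidates for an easy reaction. It reasoned that methane offers a strong and nonpolar bond to hydrogen with nothing nearby to help it open. It thought that the negative carbon would be a softened nucleophile, in the mistaken belief that its charge could spread into a neighbouring iminium unit; that carbon is itself the iminium carbon, and its lone pair lies at right angles to the π system. The forecaster argued that cutting nitrogen from the acyl carbon should cost stabilisation as well. On the other side, it expected two neutral closed-shell products and the end of the charge separation to pull the barrier down. The forecaster concluded that the barrier would be high without being extreme. For the geometry, it expected the new carbon-carbon contact to be still long at the saddle point, and it expected the hydrogen to sit roughly midway between its two carbons. With the new bonds only partly made and the old ones only partly stretched, the forecaster thought the transition state should lie near the middle of the path.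

Now to the molecules themselves. The whole step reads `C/[C-:3]=[NH+:9]/[C:7](C)=O.[CH4:5]>>C[CH:7]=O.C[C:3](=[NH:9])[CH3:5]`. To fix the names, partner A is `C/[C-:3]=[NH+:9]/[C:7](C)=O`, which bears C3, C7 and N9, and partner B is `[CH4:5]`, which bears C5 and H5. As drawn, C3 carries the formal negative charge and N9 the positive one, and N9 is tied to the acyl carbon C7. Methane has to be taken apart: C5-H5 breaks, and N9-C7 breaks too. In exchange C5-C3 forms, and C7-H5 forms. That leaves `C[CH:7]=O` and `C[C:3]([CH3:5])=[NH:9]`. The reacting atoms C3, N9, C7, H5 and C5 form a ring of five atoms at the transition state.

Take the geometry of that ring next, starting with the carbon-carbon contact. The optimised saddle point has C5-C3 at 2.32 Å at the transition state. The forecast of 2.15 Å for C5-C3 came out 0.17 Å too short. The hydrogen comes next, and here the structure shows C7-H5 at 1.32 Å. On this distance, the forecast of 1.45 Å for C7-H5 came out 0.13 Å too long, which counts as a hit. For the position of H5 between its two carbons, C7-H5 at the transition state, 1.32 Å, is shorter than C5-H5, 1.38 Å. The bond from nitrogen to the acyl carbon completes the ring, with N9-C7 at 1.43 Å at the reactant end of the path and N9-C7 at 2.00 Å at the transition state. The motion across the saddle point belongs to a single imaginary frequency of 1114i cm-1. Within that motion, of the stretching of the four forming and breaking bonds in the imaginary mode, C5-H5 makes up 51%, and of the stretching of the four forming and breaking bonds in the imaginary mode, C7-H5 makes up 48%.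

How much does all this cost? One convention beforehand: what follows is electronic energy at ωB97M-V/def2-TZVP on geometries from B3LYP-D3(BJ)/def2-SVP in the gas phase wherever nothing else is named, with each barrier counted from the separated molecules. A split of the energy into the two partners is available, and the electronic distortion energy of partner A at B3LYP-D3(BJ)/def2-SVP in the gas phase, 65.5 kcal/mol, is larger than that of partner B, 26.4 kcal/mol. Set against these two costs is an electronic interaction energy of -18.7 kcal/mol between the two distorted partners at the transition state at B3LYP-D3(BJ)/def2-SVP in the gas phase. On the geometry level itself the calculation gives a barrier in electronic energy above the separated molecules at B3LYP-D3(BJ)/def2-SVP in the gas phase that comes to 73.3 kcal/mol. The products are reached with a reaction energy in electronic energy between the separate, relaxed molecules of the two sides at ωB97M-V/def2-TZVP//B3LYP-D3(BJ)/def2-SVP in the gas phase that comes to -21.4 kcal/mol. The climb that was asked about is a barrier in electronic energy above the separated molecules at ωB97M-V/def2-TZVP//B3LYP-D3(BJ)/def2-SVP in the gas phase that comes to 84.4 kcal/mol. Plainly put, the blind forecast of 45.0 kcal/mol for the barrier in electronic energy above the separated molecules at ωB97M-V/def2-TZVP//B3LYP-D3(BJ)/def2-SVP in the gas phase came out 39.4 kcal/mol too low.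

What remains is where on the path this saddle point stands, and for that we need bond orders; the charges are IAO charges and the bond orders are of Wiberg's kind, in the IAO basis, at B3LYP-D3(BJ)/def2-SVP. For the two breaking bonds, N9-C7 has made 67% of its change in bond order at the transition state, and C5-H5 has made 53% of its change in bond order. For the two forming bonds, C7-H5 has made 54% of its change in bond order, and C5-C3 has made 34% of its change in bond order. On average the four forming and breaking bonds stand at 52% of their change in bond order. As to the place of the transition state, the blind forecast that the transition state would be central holds: this is a central transition state.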